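`C/[N:7]=[CH:4]/[CH-:3][N+:6]#[C:2]c1ccccc1`

The one bond to make is C2-N7, and no bond has to be broken outright, as the reaction drawn here has it: `C/[N:7]=[CH:4]/[CH-:3][N+:6]#[C:2]c1ccccc1>>C[n:7]1[cH:4][cH:3][n:6][c:2]1-c1ccccc1`. As drawn, from left to right, this step is a ring closure of a C-imidoyl nitrile ylide to an imidazole.

The left side is an open chain with N7, C4, C3, N6 and C2 strung in that order, and its two ends are the atoms that have to meet. This molecule carries two formal charges: a plus on N6 and a minus on C3, which bears one hydrogen. N7 is an imine nitrogen, double-bonded to C4, and it bears a methyl group. C2 is the carbon at the far end of the triple bond to N6, and it bears a phenyl group.

The right side is one neutral molecule, an imidazole. Its ring has five atoms, three carbons and two nitrogens. The new bond C2-N7 closes this ring and joins the carbon with the phenyl group to the nitrogen with the methyl group. With the ring drawn in alternating single and double bonds, C4-N7 drops to a single bond and C3-C4 rises to a double bond. C2-N6 is a triple bond on the left and a double bond on the right. The plus on N6 and the minus on C3 are gone from the drawing of the product.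

In this class one molecule becomes another; geometries, harmonic frequencies and energies are all computed at B3LYP-D3(BJ)/def2-SVP in the gas phase; the two reaction energies told here are taken between the reactant and the product, each at its lowest located minimum, as the product side's energy less the reactant side's. This step's reaction energy: -58.1 kcal/mol in electronic energy, -55.0 kcal/mol with zero-point energy; the correction is +3.1 kcal/mol. Every vibration keeps some energy even at absolute zero, its zero-point energy, and the correction is the change of that energy; the number of molecules stays the same, so no free motion is traded for vibration: the correction comes from vibrations that have grown stiffer or softer. Whatever the class, over 17,607 computed steps in which one molecule becomes another, the largest with 26 non-hydrogen atoms, the corrections centre on a median of 0.0 kcal/mol, with four in five between -0.9 kcal/mol and +1.9 kcal/mol; for a step whose class is not counted, that gives the rule by the count of molecules: the electronic reaction energy as it stands, margin 1.9 kcal/mol. In this class by itself 77 steps are counted: a median correction of +3.0 kcal/mol, with four in five from +2.7 kcal/mol to +3.3 kcal/mol; this step's own correction lies inside that range. The class's own rule puts the reaction energy with zero-point energy of a further step of the class at its electronic reaction energy plus 3.0 kcal/mol, margin 0.3 kcal/mol, and at least four in five of the counted corrections lie that near the median; neither margin says how accurate a reaction energy is at this level: each measures the spread of the correction. This step by the count of molecules: -58.1 kcal/mol unchanged, against -55.0 kcal/mol from the calculation, a gap of 3.1 kcal/mol, outside the count's margin of 1.9 kcal/mol. The class's rule yields -58.1 kcal/mol plus 3.0 kcal/mol, that is -55.1 kcal/mol, and leaves 0.1 kcal/mol to the computed -55.0 kcal/mol: inside the class's margin of 0.3 kcal/mol; of the two the class's rule lands nearer. On the same geometries the more reliable ωB97M-V/def2-TZVP gives this step an electronic reaction energy of -66.0 kcal/mol.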